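Which bonds have to be made and which broken in `C[C:7][Cl:8].C[SiH:4](C)c1cccc(C(F)(F)F)c1>>C[C@@H:7]([Cl:8])[Si:4](C)(C)c1cccc(C(F)(F)F)c1`?

The step drawn here, read from left to right, is an insertion of a singlet carbene into the Si-H bond of a hydrosilane.

C7-Si4 and C7-H4 are the two new bonds on the product side, and Si4-H4 is the one bond that is gone. Both new bonds end at C7, and H4 is the atom that changes partners: bonded to Si4 on the left, bonded to C7 on the right.

What are the two molecules on the left? The carbene `C[C:7][Cl:8]` has its divalent carbon at C7, and that carbon bears a chlorine atom, Cl8, and a methyl group. The hydrosilane `C[SiH:4](C)c1cccc(C(F)(F)F)c1` has Si4 as its reacting atom, and Si4 bears H4, two methyl groups and a phenyl ring; the ring carries a trifluoromethyl group meta to silicon. Both are neutral as drawn, with no formal charge.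

What stands on the right? The product `C[C@@H:7]([Cl:8])[Si:4](C)(C)c1cccc(C(F)(F)F)c1` is a single molecule, a silane with a chloroethyl group on silicon. C7 is the carbon of that group bonded to silicon, and it holds four different groups: the former H4, Cl8, a methyl group and the silyl group at Si4. The drawing gives C7 one defined configuration.

How many neighbours do the reacting atoms have on each side? C7 has two in the carbene and four in the product. Si4 has four on each side, with C7 in the place of H4.

A single level serves throughout, B3LYP-D3(BJ)/def2-SVP in the gas phase, for geometries and harmonic frequencies too; a reaction energy here is the product side's energy less the reactant side's, taken between the separate, relaxed molecules of the two sides; in this class two molecules become one.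

In electronic energy the reaction energy is -95.6 kcal/mol, with zero-point energy -90.0 kcal/mol: this step's correction comes to +5.6 kcal/mol.

Zero-point energy is what vibrations hold even at absolute zero; one molecule made from two has more vibrations than the two had together.

Over all 22,029 computed steps in which two molecules become one, whatever their class, none larger than 28 non-hydrogen atoms, +4.5 kcal/mol is the median correction, and from +3.4 kcal/mol to +5.6 kcal/mol lie four in five; for a similar step of a class not counted here: add 4.5 kcal/mol to its electronic reaction energy; margin 1.1 kcal/mol. That margin comes from the classes counted, most of them cycloadditions, and holds less often outside them.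

Within the class, over 39 counted steps, the correction has its median at +5.0 kcal/mol; +4.4 kcal/mol to +5.6 kcal/mol holds four of five; this step lies at the upper end of that range.

Knowing the class sharpens the estimate: add 5.0 kcal/mol to the electronic reaction energy of a further step to reach the one with zero-point energy, margin 0.6 kcal/mol, that range's farthest reach from its median; both margins are on the correction between the two kinds of energy, neither on the level's own error.

On this step, by the count of molecules alone, -95.6 kcal/mol plus 4.5 kcal/mol gives -91.1 kcal/mol, 1.1 kcal/mol from the computed -90.0 kcal/mol: inside the count's margin of 1.1 kcal/mol.

Worked with the class's median, -95.6 kcal/mol plus 5.0 kcal/mol comes to -90.6 kcal/mol, 0.6 kcal/mol from the computed -90.0 kcal/mol, inside the class's margin of 0.6 kcal/mol; here the class's rule comes nearer.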